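The bonds to be made and broken are read from the labelled reaction `CC(C)[C@H:9]1[CH:2]=[CH:8][CH2:5][CH:7]=[CH:1]1>>CC(C)[c:9]1[cH:2][cH:8][cH:5][cH:7][cH:1]1.[H][H]`. The step drawn here, read from left to right, is a loss of dihydrogen from a cyclohexa-1,4-diene to an arene. H9-H5 has to form, and H9-C9 and C5-H5 have to break. The reactant `CC(C)[CH:9]1[CH:2]=[CH:8][CH2:5][CH:7]=[CH:1]1` is a six-membered carbocycle in which C9 is joined to C2 and C1, and C5 to C8 and C7, placing C9 and C5 opposite each other in the ring. C9 carries H9 and an isopropyl group; C5 is a methylene carbon carrying H5 and one further hydrogen. C2-C8 and C7-C1 are drawn double, and C9-C2, C9-C1, C8-C5 and C5-C7 single. The products are the arene `CC(C)[c:9]1[cH:2][cH:8][cH:5][cH:7][cH:1]1`, in which C9 carries no hydrogen and all six ring bonds are drawn alike, and dihydrogen `[H][H]`. A barrier is counted from the reactant at its lowest located minimum; every barrier here is an electronic energy at B3LYP-D3(BJ)/def2-SVP; a solvent model enters by single points alone, on the geometries optimised in the gas phase. For this step a barrier of 44.6 kcal/mol in a conductor-like polarizable continuum model of acetonitrile stands beside one of 44.9 kcal/mol in the SMD (solvation model based on density) continuum model of acetonitrile, a shift of +0.3 kcal/mol with the change of model. With 117 steps of this class counted, the barrier shifts by a median of +0.3 kcal/mol, in eight of ten steps by +0.2 kcal/mol to +0.3 kcal/mol; this step belongs to those counted and lies at the upper edge of that span. With a further step of the class in view, the estimate of the barrier in the SMD model of acetonitrile is the value in the conductor-like model of acetonitrile plus 0.3 kcal/mol, plus or minus 0.1 kcal/mol, the farthest that the span runs from its median; the margin tells how well the one model's barrier can stand in for the other's, nothing on either model's accuracy. Put to this step, the rule gives 44.6 kcal/mol plus 0.3 kcal/mol, or 44.9 kcal/mol: to the tenth the barrier computed in the SMD model of acetonitrile; the barrier in the conductor-like model of acetonitrile, left as it is, lies 0.3 kcal/mol from the value computed in the SMD model of acetonitrile.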